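The forecaster looked at `CCC/[C:7](C)=[S+:5]/[O-:6].c1coc([C:4]#[CH:3])n1>>CCC[C@@:7]1(C)[S:5][O:6][CH:3]=[C:4]1c1ncco1` and thought of a dipole spread over C7, S5 and O6 meeting the triple bond between C4 and C3. The step drawn here, read from left to right, is a 1,3-dipolar cycloaddition of a sulfine (a thiocarbonyl oxide) to an alkyne. Partner A is `CCC/[C:7](C)=[S+:5]/[O-:6]`, which bears S5, O6 and C7, and partner B is `[CH:3]#[C:4]c1ncco1`, which bears C3 and C4.

Let me read the drawing slowly, for later. In partner A, C7 carries a propyl group and a methyl group and is double-bonded to S5, which is drawn with a positive charge, while O6 sits on S5 with a negative charge. In partner B, C3 is the terminal alkyne carbon with its hydrogen, and C4 carries a five-membered ring holding oxygen and nitrogen. Two bonds form, C7-C4 and O6-C3. That closes a new ring of five atoms: C7, S5, O6, C3 and C4. C7-S5 drops to a single bond, and C4-C3 goes from triple to double. The propyl group, the methyl group and the ring on C4 come through as drawn.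

Now the forecaster's reasoning, in short. The forecaster reasoned that C7 with its two alkyl groups would reach C4 with difficulty, so that contact should stay the longer one. O6 was thought to be the nucleophilic end with little load on it, and it would reach C3 more easily. The forecaster argued too that the ring on C4 would accept negative charge as O6 added to C3. That push should run the same way. For the height of the climb, the forecaster judged the sulfine a moderate dipole and the alkyne only mildly activated, and it expected the substituted C7 to add a cost on the approach. The forecaster concluded that the saddle point would lie between early and late, which it called central, with both contacts still well beyond their final lengths.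

On to the calculation. The path runs in one stage. Its saddle point carries a single imaginary frequency of 443i cm-1. How long are the two new contacts there? The path closes on C7-C4 at 1.53 Å at the product end of the path, and the optimised geometry of the saddle point has C7-C4 at 2.47 Å at the transition state. The forecast of 2.55 Å for C7-C4 was 0.08 Å too long, which counts as a hit. For the other forming bond the end point is O6-C3 at 1.34 Å at the product end of the path, and the same geometry has O6-C3 at 1.91 Å at the transition state. The forecast of 2.05 Å for O6-C3 was 0.14 Å too long, which counts as a hit.

Next, how high is the climb, and what goes into it? The level is B3LYP-D3(BJ)/def2-TZVP//B3LYP-D3(BJ)/def2-SVP in the gas phase and the energies are given in electronic energy, unless something else is named; a barrier is counted from the separated molecules. Getting each molecule into its saddle-point shape has a price. The electronic distortion energy of partner B at B3LYP-D3(BJ)/def2-SVP in the gas phase, 11.3 kcal/mol, is smaller than that of partner A, 15.3 kcal/mol. Against that cost stands an electronic interaction energy of -18.0 kcal/mol between the two distorted partners at the transition state at B3LYP-D3(BJ)/def2-SVP in the gas phase. One figure for the climb is a barrier of 8.7 kcal/mol in electronic energy above the separated molecules at B3LYP-D3(BJ)/def2-SVP in the gas phase. The figure to judge is a barrier of 18.5 kcal/mol in electronic energy above the separated molecules at B3LYP-D3(BJ)/def2-TZVP//B3LYP-D3(BJ)/def2-SVP in the gas phase. The blind forecast of 21.0 kcal/mol for the barrier in electronic energy above the separated molecules at B3LYP-D3(BJ)/def2-TZVP//B3LYP-D3(BJ)/def2-SVP in the gas phase was 2.5 kcal/mol too high. The step as a whole comes with a -47.7 kcal/mol reaction energy in electronic energy between the separate, relaxed molecules of the two sides at B3LYP-D3(BJ)/def2-TZVP//B3LYP-D3(BJ)/def2-SVP in the gas phase.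

Which way does electron density move? Partner A brings the HOMO of partner A at -6.3 eV at B3LYP-D3(BJ)/def2-SVP and the LUMO of partner A at -1.8 eV at B3LYP-D3(BJ)/def2-SVP. Partner B brings the HOMO of partner B at -6.8 eV at B3LYP-D3(BJ)/def2-SVP and the LUMO of partner B at -1.3 eV at B3LYP-D3(BJ)/def2-SVP. The gap from the HOMO of partner A to the LUMO of partner B at B3LYP-D3(BJ)/def2-SVP, 5.0 eV, and the gap from the HOMO of partner B to the LUMO of partner A at B3LYP-D3(BJ)/def2-SVP, 5.0 eV, are about the same. The charges are IAO charges and the bond orders are of Wiberg's kind, in the IAO basis, at B3LYP-D3(BJ)/def2-SVP. In the calculation, partner A has given up 0.10 e of charge at the transition state. Correspondingly, partner B has taken up 0.10 e of charge at the transition state.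

Last question: how far along is the saddle point? The two new bonds appear as C7-C4 with a bond order of 0.23 at the transition state and O6-C3 with a bond order of 0.42. The three bonds already present in the partners come in as C7-S5 with a bond order of 1.36, C4-C3 with a bond order of 2.37 and S5-O6 with a bond order of 1.08. C7-C4 has covered 24% of the way to its product bond order, and O6-C3 has covered 36% of the way to its product bond order. On average the two forming bonds stand at 30% of their change in bond order. The step has a synchronicity of 0.79 at the transition state. The blind forecast that the transition state would be central does not hold: the saddle point is early.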